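Start with the ring of atoms in which the bonds change, and for that the step as drawn comes in: `C[Si](C)(C)C[C@H:8]([CH:5]=[CH2:2])[O:4][C:1]#[N:3]>>C[Si](C)(C)C/[CH:8]=[CH:5]\[CH2:2][N:3]=[C:1]=[O:4]`. At the saddle point the reacting atoms form a ring of six, and going round it they run O4, C1, N3, C2, C5, C8 and back to O4. The step drawn here, read from left to right, is a [3,3]-sigmatropic rearrangement of an allylic cyanate or thiocyanate to an isocyanate or isothiocyanate.

Now the reactant, atom by atom. O4 is the oxygen of the cyanate: it bridges C8 and C1, and C1 carries N3 through a triple bond. C1 has nothing on it beyond O4 and N3, and N3 is a plain chain end with no group on it. C8 is drawn as a stereocentre with four different groups: O4, one hydrogen, the vinyl group made of C5 and C2, and a methylene that carries the trimethylsilyl group. The silicon stands two bonds away from C8 and three from C5. C5 holds one hydrogen, and C2 is a methylene end with two hydrogens and no substituent.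

What has to change can be read from the two sides. N3-C2 forms, joining the nitrogen end of the cyanate to the methylene end of the vinyl group, and O4-C8 breaks, freeing the oxygen from the carbon that held it. The remaining four bonds of the ring change their order as drawn: C1-O4 rises to a double bond, N3-C1 drops to a double bond, C8-C5 rises to a double bond, and C5-C2 drops to a single bond.

The right-hand molecule is an isocyanate. C2 is now a methylene between N3 and C5, and N3, C1 and O4 make up a chain with two double bonds, O4 at its end. C8 has become an alkene carbon with one hydrogen, still carrying the methylene with the trimethylsilyl group, and the stereocentre at C8 is gone. The new double bond between C8 and C5 is drawn cis: the silylmethyl group on C8 and C2 on C5 stand on the same side. No bond to the silicon or to its methylene changes between the two sides.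

A bond's progress is the share made of its change in Wiberg bond order from end to end of the path; the energies, electronic, in the gas phase, at B3LYP-D3(BJ)/def2-SVP, count from the minimum at the reactant end of the path. The barrier comes to 10.9 kcal/mol, the reaction energy to -30.8 kcal/mol. The saddle point has N3-C2 at 2.52 Å (bond order 0.15) and O4-C8 at 2.09 Å (bond order 0.30). The 162 steps of its class, computed alike, have a median of 38% for how far the two forming and breaking bonds have come at the saddle point, and eight of ten lie between 34% and 41%; here it is 39% on the mean: this step lies inside that span. Halved at the median of their reaction energies, -29.8 kcal/mol, these steps show a median of 36% at the saddle points of the more downhill half and of 40% in the other half: in this class the bonds have come less far at the saddle points of the more downhill steps; this step is of the more downhill half. Taken class by class, 87 classes computed alike: the classes' saddle points lie at a median of 27% in the third with the most downhill median reaction energies (-107.9 kcal/mol to -31.5 kcal/mol), 39% in the middle third, 51% in the third at the uphill end (-9.5 kcal/mol to +39.7 kcal/mol); this step's class, at -29.8 kcal/mol, belongs to the middle third; for related steps textbooks know this direction, the more downhill the earlier the saddle point, as the Hammond postulate. Within 4 points of the median of this step's class: there lie eight of ten or more of its steps, and so much a next step of the class has to allow for; less far the more downhill that next step is.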